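A: Start with the bonds. In `CC(C)(C(=O)O)[CH2:6][CH:7]=O` the bond C6-H6 breaks and the bond C7-H7 breaks, while H6-H7 forms. The products are `CC(C)([CH:6]=[C:7]=O)C(=O)O` and `[H][H]`.
B: Where do the two hydrogens sit in the drawing?
A: H6 is on C6, the methylene carbon next to the quaternary carbon that carries the two methyl groups and the acid group. H7 is the hydrogen on C7, the aldehyde carbon. C6 and C7 are neighbours.
B: And the bond between them?
A: C6-C7 rises to a double bond, as the product is drawn.
B: Then which atoms take part at the saddle point?
A: H6, C6, C7 and H7. At the saddle point the reacting atoms form a ring of four atoms.
B: At which level were the structures found?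
A: The saddle point and the minima on both sides of it were optimised at B3LYP-D3(BJ)/def2-SVP. Every other level is a single point on those structures.
B: Two things are open, then. How high is the barrier for pushing out the hydrogen molecule through that ring? And what does each of the other levels make of the same saddle point?
A: The convention comes ahead of any energy: what follows is electronic energy at B3LYP-D3(BJ)/def2-SVP in the gas phase wherever nothing else is named, with each barrier counted from the minimum at the reactant end of the path.
B: Good. The barrier at the level of the optimisation?
A: The calculation finds a 78.4 kcal/mol barrier in electronic energy above the minimum at the reactant end of the path at B3LYP-D3(BJ)/def2-SVP in the gas phase.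
B: Next the same name with the dispersion term left away.
A: There the climb comes out as a 78.3 kcal/mol barrier in electronic energy above the minimum at the reactant end of the path at B3LYP/def2-SVP//B3LYP-D3(BJ)/def2-SVP in the gas phase.
B: And the third level?
A: That single point yields an 81.2 kcal/mol barrier in electronic energy above the minimum at the reactant end of the path at ωB97M-V/def2-TZVP//B3LYP-D3(BJ)/def2-SVP in the gas phase.
B: What about the energy of the step from end to end?
A: Taking the levels in the same sequence, the computed values are a reaction energy of 35.3 kcal/mol in electronic energy between the minima at the two ends of the path at B3LYP-D3(BJ)/def2-SVP in the gas phase, a reaction energy of 34.2 kcal/mol in electronic energy between the minima at the two ends of the path at B3LYP/def2-SVP//B3LYP-D3(BJ)/def2-SVP in the gas phase and a reaction energy of 35.2 kcal/mol in electronic energy between the minima at the two ends of the path at ωB97M-V/def2-TZVP//B3LYP-D3(BJ)/def2-SVP in the gas phase.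
B: Now the shifts of the barrier, in that sequence again.
A: Set against B3LYP-D3(BJ)/def2-SVP, B3LYP/def2-SVP//B3LYP-D3(BJ)/def2-SVP moves the barrier, counted from the minimum at the reactant end of the path, by 0.0 kcal/mol, which counts as about the same, both in electronic energy in the gas phase.
B: And the remaining one?
A: Set against B3LYP-D3(BJ)/def2-SVP, ωB97M-V/def2-TZVP//B3LYP-D3(BJ)/def2-SVP raises the barrier, counted from the minimum at the reactant end of the path, by 2.8 kcal/mol, both in electronic energy in the gas phase.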